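`CC(C)(C)[C:4]1=[CH:10][CH:2]=[CH:8][CH2:5][S:6](=O)(=O)[CH2:9]1>>CC(C)(C)[C:4](/[CH:10]=[CH:2]\[CH:8]=[CH2:5])=[CH2:9].O=[S:6]=O`

`CO[C:4]1=[CH:10][CH:2]=[CH:8][CH2:5][S:6](=O)(=O)[CH2:9]1>>CO[C:4](/[CH:10]=[CH:2]\[CH:8]=[CH2:5])=[CH2:9].O=[S:6]=O`

Taken from left to right as drawn, the one reaction is a cheletropic loss of sulfur dioxide from a 2,7-dihydrothiepine 1,1-dioxide to a hexa-1,3,5-triene whose middle double bond is cis along the chain and so is the other.

Same in both members: the left-hand side is one molecule, a seven-membered ring in which S6, with its two oxygens, stands between the methylene carbons C5 and C9, and the ring runs on from C9 through C4, C10, C2 and C8 back to C5. The double bonds there lie between C4 and C10 and between C2 and C8. The right-hand side is two molecules: sulfur dioxide, which holds S6, and an open chain running C9, C4, C10, C2, C8, C5. Two bonds break: C5-S6 and C9-S6. C10-C4 drops to a single bond, and C8-C2 drops to a single bond. C4-C9 rises to a double bond, C2-C10 rises to a double bond, and C5-C8 rises to a double bond.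

The one changed group stands on C4: a tert-butyl group in the tert-butyl member, and in the methoxy member a methoxy group, bonded to C4 through its oxygen. C4 is an atom whose bonds change, so on each side the group sits directly on such an atom. On the left-hand side, that atom is next to C9, which carries S6. On the right-hand side, the group ends up on the chain carbon joined to C9 by a double bond and to C10 by a single bond.

The level B3LYP-D3(BJ)/def2-SVP and the gas phase are common to the four reaction energies; structures are not part of the comparison: reactants and products are those of B3LYP-D3(BJ)/def2-SVP, and so are the harmonic frequencies; either member's reaction energy is a difference between the separate, relaxed molecules of the two sides: right-hand side less left-hand side; two reaction energies within 1.0 kcal/mol of each other are too close to call; otherwise the more negative one is named as the lower; each free energy is that of ideal gases at 1 atm and 298.15 K; where one molecule becomes two, vibration is traded for the free motion of a further molecule, and the entropy so gained puts the reaction energy in free energy below the electronic one.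

Taken in electronic energy, the reaction energy is 17.6 kcal/mol in the tert-butyl member's case and 12.8 kcal/mol in the methoxy member's: the methoxy member is lower in reaction energy by 4.8 kcal/mol.

The tert-butyl member has a reaction energy of -0.9 kcal/mol in free energy, the methoxy member one of -5.0 kcal/mol, so that the methoxy member lies 4.1 kcal/mol lower.

The difference, the methoxy member's reaction energy less the tert-butyl member's, is what a formal exchange would cost or give: the methoxy member's reaction forwards together with the tert-butyl member's backwards.

From electronic energy to free energy, -18.5 kcal/mol is the shift of the tert-butyl member's reaction energy and -17.8 kcal/mol that of the methoxy member's; with its sign, the difference is -4.8 kcal/mol before and -4.1 kcal/mol after the change, 0.7 kcal/mol apart.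

In this class, where 128 pairs of 92 reactions are counted, one reaction energy shifts by 17.9 kcal/mol and a pair's difference by 0.3 kcal/mol (median sizes); in eight pairs out of ten the difference changes by 0.7 kcal/mol at most; a lower member is named in electronic energy in 82 pairs; in free energy that member stays lower in 75, gives way in none, and the call is too close in 7; that count includes this pair.

In the case of one more pair from this class, estimate the difference in free energy by the one in electronic energy; eight times out of ten the two lie within 0.7 kcal/mol; of the 82 ranked pairs the ranking survives in 75; for a single reaction energy the median shift is 17.9 kcal/mol, two times the difference's 0.3 kcal/mol or more; the 0.7 kcal/mol reflects how the differences scatter, not how accurate the harmonic treatment is.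

For this pair the rule is off by 0.7 kcal/mol, a miss within the 0.7 kcal/mol that covers eight pairs in ten; the methoxy member stays the lower member, in electronic energy and in free energy.

How often such an estimate holds was counted on some computed cases of the class; for further cases it may hold less often.

B3LYP-D3(BJ)/def2-SVP puts the electronic reaction energies too low: on the same geometries ωB97M-V/def2-TZVP gives +23.6 kcal/mol for the tert-butyl member and +21.4 kcal/mol for the methoxy member. In free energy that makes +5.1 kcal/mol for the tert-butyl member and +3.6 kcal/mol for the methoxy member, which is uphill, not downhill.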